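Bonds to make and break in `Clc1ccc(CC[S@H+:4][SiH2-:3])cc1>>Clc1ccc(CC[S:4][SiH3:3])cc1`: Si3-H4 forms and S4-H4 breaks. As drawn, from left to right, this step is a shift of a hydrogen from sulfur to silicon in the Lewis adduct of a silylene with a single thiol molecule, the second half of the insertion into the S-H bond, computed in the gas phase.

Notes on the left side: this is one molecule carrying two formal charges, plus on S4 and minus on Si3. S4 has three partners: H4, Si3 and the methylene end of a two-carbon chain. Si3 has S4 and two hydrogens of its own. The other end of the chain is attached to a benzene ring, and a chlorine stands on the ring carbon para to that attachment. The labelled drawing also gives S4 a defined configuration.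

Right side: this is a neutral molecule with no formal charges anywhere. S4 has two partners here, Si3 and the chain methylene, and the drawing gives it no configuration. Si3 carries three hydrogens, the former H4 among them, and S4 is its fourth partner.

Electronic energies in the gas phase are used throughout; reaction energies are differences between the reactant and the product, each at its lowest located minimum; both levels are run on one set of geometries, from B3LYP-D3(BJ)/def2-SVP. This step's reaction energy is -45.1 kcal/mol at B3LYP-D3(BJ)/def2-SVP and -46.0 kcal/mol at ωB97M-V/def2-TZVP, a shift of -0.9 kcal/mol. For this class (141 counted steps), the shift has its median at -1.7 kcal/mol; -2.5 kcal/mol to -0.9 kcal/mol holds eight of ten; this step, not one of those counted, lies at the upper end of that span. On a further step of the class, the estimate of the reaction energy at ωB97M-V/def2-TZVP is the value at B3LYP-D3(BJ)/def2-SVP less 1.7 kcal/mol, usually to within 0.8 kcal/mol, as far as that span reaches from the median; the margin tells how well the one level can stand in for the other in this class, not how accurate either is. This step by the rule: -45.1 kcal/mol less 1.7 kcal/mol comes to -46.8 kcal/mol, against -46.0 kcal/mol at ωB97M-V/def2-TZVP; the difference, 0.8 kcal/mol, is inside the margin; the rule aside, 0.9 kcal/mol separates the value at B3LYP-D3(BJ)/def2-SVP from the value at ωB97M-V/def2-TZVP.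

How often such an estimate holds was counted on some computed cases of the class; for further cases it may hold less often.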